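As drawn in `CCOC(=O)C[C:2]#[CH:6].C[BH:4]C>>CCOC(=O)C/[CH:2]=[CH:6]/[B:4](C)C`, the alkyne carbon C6 stands at the end of the chain and carries one hydrogen, while the alkyne carbon C2 carries a methylene group. That methylene group stands between C2 and the carbonyl carbon of an ethyl ester, and the ester group sits on no reacting atom itself. One molecule is the ethyl ester of a four-carbon acid whose chain ends in this terminal alkyne. The other is dimethylborane: its boron atom B4 carries two methyl groups and the hydrogen H4. Boron takes the terminal carbon and the hydrogen passes from boron to the internal carbon: C6-B4 forms, C2-H4 forms and B4-H4 breaks. C6-C2 drops to a double bond. In the product, C6 bears the boron atom and C2 bears the former H4, with boron and the methylene group on opposite sides of the new double bond; the boron atom now has a carbon where it had H4.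

As drawn, this reaction is a hydroboration of an alkyne by a free monomeric borane, boron and hydrogen adding to one side over four centres; a card (a summary in numbers, counted over reactions of one class) of that class is counted over 32 such reactions that we have computed ourselves; all of them pair a terminal alkyne with dimethylborane, or methoxyethyne with catecholborane; where a reaction has more than one path, the card counts the one that forms the new stereogenic double bond in the (E) form. A barrier counts from the separated molecules; all energies are electronic, at ωB97M-V/def2-TZVP//B3LYP-D3(BJ)/def2-SVP in the gas phase. Half of the card's barriers lie under 1.6 kcal/mol, half over it; the middle eight tenths reach from 0.0 kcal/mol to 3.4 kcal/mol. Estimating each member by the median of all the others gives a mean absolute error of 1.6 kcal/mol, and 84% of the members come out within two kcal/mol. Made without this reaction, the estimate is 1.6 kcal/mol. The barrier that the calculation finds for this reaction is 1.6 kcal/mol. That lies inside the span of the card's middle eight tenths. The estimate meets the calculated barrier to the tenth; the card's mean error is 1.6 kcal/mol. At the saddle point, C6-B4: between 1.74 Å and 1.82 Å in eight of ten of the card's reactions, 1.77 Å by the card's estimate, 1.76 Å in the calculation; C2-H4: between 1.85 Å and 1.97 Å in eight of ten of the card's reactions, 1.87 Å by the card's estimate, 1.85 Å in the calculation; B4-H4: between 1.23 Å and 1.25 Å in eight of ten of the card's reactions, 1.25 Å by the card's estimate, 1.25 Å in the calculation.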